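`F[C:4]([CH:7]=[CH2:5])=[CH2:6].CC[CH:1]=[S:9]`

The bonds to be made are C6-C1 and C5-S9, and the drawing that calls for them is `F[C:4]([CH:7]=[CH2:5])=[CH2:6].CC[CH:1]=[S:9]>>CC[C@H:1]1[CH2:6][C:4](F)=[CH:7][CH2:5][S:9]1`. On the left stands the diene `[CH2:5]=[CH:7][C:4](=[CH2:6])F`, with fluorine on the inner carbon C4 and with C6 and C5 as its open ends. Its partner is `CC[CH:1]=[S:9]`, with an ethyl group on C1 and sulfur as S9. Other bonds change as well. C1-S9 drops to a single bond, and so do C6-C4 and C7-C5, while C4-C7 rises to a double bond. The product `CC[C@H:1]1[CH2:6][C:4](F)=[CH:7][CH2:5][S:9]1` is a six-membered ring of C1, C6, C4, C7, C5 and S9, with the fluorine still on C4 and the ethyl group still on C1.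

The step drawn here, read from left to right, is a hetero-Diels-Alder reaction of a diene with a thiocarbonyl compound.

The saddle point and the minima on both sides were optimised at B3LYP-D3(BJ)/def2-SVP, and every other level is a single point on those geometries. At the saddle point the reacting atoms form a ring of six atoms, and the arrangement is endo.

Before I plan anything around this pair, I want to see what the barrier reads at each level on hand. How far does it shift at B3LYP/def2-SVP? How far at ωB97M-V/def2-TZVP? Does the shift go the same way at both? And what do the reaction energies come to?

Unless something else is named, barriers are counted from the separated molecules and given in electronic energy, in the gas phase, at B3LYP-D3(BJ)/def2-SVP. With the basis set kept, from B3LYP-D3(BJ)/def2-SVP to B3LYP/def2-SVP//B3LYP-D3(BJ)/def2-SVP the barrier, counted from the separated molecules, rises by 9.2 kcal/mol; both barriers are in electronic energy in the gas phase. With functional and basis set both changed, from B3LYP-D3(BJ)/def2-SVP to ωB97M-V/def2-TZVP//B3LYP-D3(BJ)/def2-SVP the barrier, counted from the separated molecules, rises by 6.4 kcal/mol; both barriers are in electronic energy in the gas phase.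

A chemist reading a paper meets the heights themselves, so those come next. In the calculation, the barrier in electronic energy above the separated molecules in the gas phase, always with the saddle point and the minima on both sides as optimised at B3LYP-D3(BJ)/def2-SVP, comes to 3.5 kcal/mol at B3LYP-D3(BJ)/def2-SVP, 12.7 kcal/mol at B3LYP/def2-SVP and 9.9 kcal/mol at ωB97M-V/def2-TZVP.

The same three levels also speak to the other end of the path, the ring product against the two starting molecules. For the step as drawn, the calculation has a reaction energy of -42.6 kcal/mol at B3LYP-D3(BJ)/def2-SVP in the gas phase, in electronic energy, between the separate, relaxed molecules of the two sides. Next comes a reaction energy of -33.8 kcal/mol at B3LYP/def2-SVP//B3LYP-D3(BJ)/def2-SVP in the gas phase, in electronic energy, between the separate, relaxed molecules of the two sides. The third figure is a reaction energy of -43.8 kcal/mol at ωB97M-V/def2-TZVP//B3LYP-D3(BJ)/def2-SVP in the gas phase, in electronic energy, between the separate, relaxed molecules of the two sides.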